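`FC(F)[C:8]#[N+:3][S-:9].CN(C)C(=O)[C:5]#[N:1]`

Two bonds have to be made, C8-N1 and S9-C5: `FC(F)[C:8]#[N+:3][S-:9].CN(C)C(=O)[C:5]#[N:1]>>CN(C)C(=O)[c:5]1[s:9][n:3][c:8](C(F)F)[n:1]1`. As drawn, no bond has to break. The two drawn triple bonds, C8-N3 and N1-C5, stay as links in the new ring. The step drawn here, read from left to right, is a 1,3-dipolar cycloaddition of a nitrile sulfide to a nitrile. Partner A is `FC(F)[C:8]#[N+:3][S-:9]`, which bears N3, C8 and S9, and partner B is `CN(C)C(=O)[C:5]#[N:1]`, which bears N1 and C5.

Now I read the atoms one by one. N3 stands between C8 and S9, with a formal plus on N3 and a formal minus on S9. C8 carries the difluoromethyl group. C5 carries the dimethylamide group through its carbonyl carbon. S9 and N1 carry no substituent. In the product, C8 is joined to N3 and N1, C5 to N1 and S9, and S9 to N3.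

The product holds a five-membered ring. That gives me my questions. Does the path pass through an intermediate? How far has each new bond come at the transition state? Which partner gives up electrons? What does it cost to bend each partner into shape? How high is the barrier, and where does the step end?

I take the path itself now. The path runs in one stage. The transition state has C8-N1 at 2.29 Å and S9-C5 at 2.48 Å at the transition state. I set the product end beside it, with a C8-N1 distance of 1.37 Å at the product end of the path and an S9-C5 distance of 1.74 Å.

Distances alone leave the progress of each bond open, so I turn to bond orders. By bond order is meant the Wiberg bond order in the IAO basis, by charge the IAO charge, at B3LYP-D3(BJ)/def2-SVP. At the saddle point I read a C8-N1 bond order of 0.19 at the transition state and an S9-C5 bond order of 0.28. C8-N1 has covered 15% of the way to its product bond order, and S9-C5 has covered 23% of the way to its product bond order. The two forming bonds have made 19% of their change in bond order on average. The same structure has a synchronicity of 0.77 at the transition state. The transition state is early.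

What about the two drawn triple bonds? The saddle point carries a C8-N3 bond order of 2.28 at the transition state and an N1-C5 bond order of 2.60.

Next I follow the electrons. Partner A has given up 0.16 e of charge at the transition state, and partner B has taken up 0.16 e of charge at the transition state. S9 carries a charge of -0.07 e on S9 at the reactant end of the path, then a charge of 0.10 e on S9 at the transition state. I check the frontier orbitals on the same question. The gap from the HOMO of partner A to the LUMO of partner B at B3LYP-D3(BJ)/def2-SVP, 5.2 eV, is smaller than the gap from the HOMO of partner B to the LUMO of partner A at B3LYP-D3(BJ)/def2-SVP, 6.0 eV.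

Energies are all that remain. What follows is enthalpy at ωB97M-V/def2-TZVP on geometries from B3LYP-D3(BJ)/def2-SVP in the gas phase wherever nothing else is named, with each barrier counted from the separated molecules. What does the bending cost each partner? The electronic distortion energy of partner B at B3LYP-D3(BJ)/def2-SVP in the gas phase, 8.0 kcal/mol, is smaller than that of partner A, 12.5 kcal/mol. Set against that cost is an electronic interaction energy of -18.8 kcal/mol between the two distorted partners at the transition state at B3LYP-D3(BJ)/def2-SVP in the gas phase.

How high is the climb? The calculation gives a barrier of 4.7 kcal/mol in enthalpy above the separated molecules at ωB97M-V/def2-TZVP//B3LYP-D3(BJ)/def2-SVP in the gas phase.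

Where does the step end? The closed ring lies at a reaction energy of -65.0 kcal/mol in enthalpy between the separate, relaxed molecules of the two sides at ωB97M-V/def2-TZVP//B3LYP-D3(BJ)/def2-SVP in the gas phase.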